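`C/[N:2]=[N+:7](\C)[N-:8]C(=O)C(F)(F)F.C1CC1[CH:3]=[CH2:5]>>C[N:2]1[N:7](C)[N:8](C(=O)C(F)(F)F)[CH2:5][C@@H:3]1C1CC1`

`CC(=O)[N-:8]/[N+:7](C)=[N:2]/C.C1CC1[CH:3]=[CH2:5]>>CC(=O)[N:8]1[N:7](C)[N:2](C)[C@@H:3](C2CC2)[CH2:5]1`

The pair shown is made of two reactions of a single class: from left to right as drawn, a 1,3-dipolar cycloaddition of an azimine to an alkene each time.

Both reactions use the same alkene and the same chain of three nitrogens. On the left-hand side of each stand two molecules. One is the alkene, with C3 double-bonded to C5, a cyclopropyl group on C3 and a methylene end at C5. The other is the azimine: N2 double-bonded to N7, N7 single-bonded to N8, a methyl on N2, a methyl on N7, a formal plus charge on N7 and a formal minus charge on N8. On the right-hand side of each stands one molecule, a five-membered ring of N2, N7, N8, C5 and C3, with no formal charges left. Two bonds form, N2-C3 and N8-C5. N2-N7 drops to a single bond, and C3-C5 drops to a single bond.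

One group separates the two reactions: the acyl group on N8. The trifluoroacetyl member carries a trifluoroacetyl group there, and the acetyl member an acetyl group. In each, the carbonyl carbon of that group is bonded straight to N8, an atom whose bonds change, on the left-hand side and on the right-hand side alike: the group sits on the charged end of the azimine chain and then on a ring nitrogen. The three fluorines of the trifluoroacetyl member, and the three hydrogens in their place in the acetyl member, stand on the outer carbon of the group, which is two bonds from N8.

A reaction energy is, for both members, the difference between the separate, relaxed molecules of the two sides, left-hand side subtracted from right-hand side; which member has the lower, that is the more negative, reaction energy is said only for differences above 1.0 kcal/mol; structures are not part of the comparison: reactants and products are those optimised at B3LYP-D3(BJ)/def2-SVP for both levels; only the level changes; the reaction energies stay electronic and in the gas phase.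

Taken at M06-2X/def2-TZVP, the reaction energy is -42.4 kcal/mol in the trifluoroacetyl member's case and -47.8 kcal/mol in the acetyl member's: the acetyl member is lower in reaction energy by 5.4 kcal/mol.

The trifluoroacetyl member has a reaction energy of -44.4 kcal/mol at ωB97M-V/def2-TZVP, the acetyl member one of -49.9 kcal/mol; the two differ by 5.5 kcal/mol, with the acetyl member the lower.

The acetyl member's reaction energy less the trifluoroacetyl member's equals the energy of an exchange on paper, in which the acetyl member's reaction runs forwards and the trifluoroacetyl member's backwards.

Putting ωB97M-V/def2-TZVP in place of M06-2X/def2-TZVP shifts the trifluoroacetyl member's reaction energy by -2.0 kcal/mol and the acetyl member's by -2.1 kcal/mol; the difference between the two changes by 0.1 kcal/mol, from -5.4 kcal/mol to -5.5 kcal/mol.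

Within the class (289 counted pairs from 214 reactions), a pair's difference changes by a median of 0.4 kcal/mol, against 2.0 kcal/mol for a reaction energy alone, both as sizes; in eight pairs out of ten the change is 0.7 kcal/mol or less; for the 215 pairs that can be ranked at M06-2X/def2-TZVP, the ranking at ωB97M-V/def2-TZVP is the same in 208, reversed in none and too close to call in 7; this pair was itself counted.

Given a further pair from this class, take the difference at ωB97M-V/def2-TZVP to be its value at M06-2X/def2-TZVP: within 0.7 kcal/mol of that value eight times out of ten; the lower member stays the lower in 208 of 215 pairs that can be ranked; for a single reaction energy the median shift is 2.0 kcal/mol, two times the difference's 0.4 kcal/mol or more; whether either level is right in itself, these counts do not say.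

Carried over unchanged, this pair's difference would be off by 0.1 kcal/mol, within the 0.7 kcal/mol allowed; at M06-2X/def2-TZVP as at ωB97M-V/def2-TZVP, the lower reaction energy belongs to the acetyl member.

How often such an estimate holds was counted on some computed cases of the class; for further cases it may hold less often.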